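Look at the drawing and ask what sits on the reacting atoms: `COC(=O)C[NH2+:3][BH3-:5].C[N:6]=[CH2:9]>>COC(=O)C[NH:3][BH2:5].C[NH:6][CH3:9]`. As drawn, from left to right, this step is a transfer of two hydrogens from an amine borane to an imine.

What does the left-hand molecule carry? N3 bears a formal positive charge, two hydrogens, H3 among them, and a methylene group joined to the carbonyl carbon of a methyl ester. N3 is bonded to B5, which bears a formal negative charge and three hydrogens, H5 among them. And the partner? N6 carries a methyl group and is doubly bonded to C9, a methylene end.

Which bonds change? On the nitrogen side, H3-N3 breaks and H3-N6 forms. On the boron side, B5-H5 breaks and H5-C9 forms. C9-N6 drops to a single bond.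

What is new in the products? N6 now bears the former H3 and two methyl groups, with C9 as one of them and H5 as its new hydrogen. N3 and B5 now carry no formal charge; N3 bears one hydrogen and B5 bears two.

The class here is one where two molecules meet at the saddle point; the barriers stand above the separated molecules, and B3LYP-D3(BJ)/def2-SVP, gas phase, supplied energies, geometries and harmonic frequencies. Zero-point energy is what a molecule's vibrations keep at absolute zero; a barrier takes in its change from starting point to saddle point. On this step a correction of -1.7 kcal/mol links the electronic barrier, 5.2 kcal/mol, to the barrier with zero-point energy, 3.5 kcal/mol. Counted over 113 of the class's steps, the correction has a median of -1.4 kcal/mol; the middle four fifths reach from -1.9 kcal/mol to -0.8 kcal/mol; the step told here lies inside that range. Taking 1.4 kcal/mol off the electronic barrier of each of these steps gave the one with zero-point energy to within 0.6 kcal/mol in at least four cases in five: the margin to keep. The rule's answer for this step is 3.8 kcal/mol, the calculated barrier 3.5 kcal/mol; they part by 0.3 kcal/mol: inside the margin. With the geometries unchanged, a better level, ωB97M-V/def2-TZVP, gives this step an electronic barrier of 13.5 kcal/mol.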